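`C/[N:9]=[CH:4]/[CH:6]=[CH:7]\[O:2][C:3](=O)c1ccc(C(F)(F)F)cc1`

Find the bond to be made, N9-C3, and the bond to be broken, O2-C3, in this reaction: `C/[N:9]=[CH:4]/[CH:6]=[CH:7]\[O:2][C:3](=O)c1ccc(C(F)(F)F)cc1>>C[N:9](/[CH:4]=[CH:6]\[CH:7]=[O:2])[C:3](=O)c1ccc(C(F)(F)F)cc1`. The step drawn here, read from left to right, is a 1,5-shift of an acyl group from oxygen to nitrogen.

What do you have on the left? One open chain runs from N9 through C4, C6 and C7 to O2, with C3 attached at the oxygen end. N9 carries a methyl group and is double-bonded to C4, so that end of the chain is an imine. C4 and C6 are joined by a single bond, C6 and C7 by a double bond, and C7 holds O2 by a single bond. O2 and C4 stand cis on the C6-C7 double bond. What sits on C3? Its own carbonyl oxygen, and a benzene ring that bears a trifluoromethyl group para to C3, so O2 and C3 belong to an enol ester of a substituted benzoic acid. C4, C6 and C7 each bear one hydrogen, and none of the three carries any other substituent. The benzene ring, the trifluoromethyl group, the methyl group and the carbonyl oxygen on C3 appear unchanged on both sides of the arrow.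

Now, which bonds change? N9-C3 forms and O2-C3 breaks. Four others change order along the chain: C4-C6 rises to a double bond and C7-O2 rises to a double bond, while N9-C4 drops to a single bond and C6-C7 drops to a single bond. And what do you have on the right? A tertiary amide at N9, which now bears the methyl group, C3 and C4 by single bonds, and an aldehyde at the other end, with O2 as the carbonyl oxygen of C7. N9 and C7 stand cis on the new C4-C6 double bond.

Electronic energies in the gas phase, barriers from the reactant at its lowest located minimum; both levels on geometries from B3LYP-D3(BJ)/def2-SVP. -1.2 kcal/mol: by so much this step's barrier moves from M06-2X/def2-TZVP, 14.6 kcal/mol, to ωB97M-V/def2-TZVP, 13.4 kcal/mol. In its class, 96 steps computed alike, the same change comes to -0.8 kcal/mol in the median and to between -1.8 kcal/mol and -0.5 kcal/mol in eight of ten: this step lies inside that span. A next step of this class computed alike: its barrier at M06-2X/def2-TZVP plus the class's median, give or take 1.0 kcal/mol, is what to expect at ωB97M-V/def2-TZVP: it held in eight of ten or more of these steps. For this step the sum is 13.8 kcal/mol and the barrier at ωB97M-V/def2-TZVP 13.4 kcal/mol: 0.4 kcal/mol apart, within the allowance; without the median added the miss is 1.2 kcal/mol; this step is one of the 96 steps counted.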